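`CS[C:9]([O:2][CH2:6][C:4](c1ccc([N+](=O)[O-])cc1)=[CH2:3])=[S:5]`

Study note on this step: read the drawing before any number. C9 is the thiocarbonyl carbon: it carries a methylthio group, a double bond to S5 and a single bond to O2. O2 goes on to the methylene carbon C6, C6 is joined to C4, and C4 holds a para-nitrophenyl ring and a double bond to the terminal methylene C3. So the atoms S5, C9, O2, C6, C4 and C3 make an open chain, with S5 at one end and C3 at the other. The step as drawn: `CS[C:9]([O:2][CH2:6][C:4](c1ccc([N+](=O)[O-])cc1)=[CH2:3])=[S:5]>>CS[C:9](=[O:2])[S:5][CH2:3][C:4](c1ccc([N+](=O)[O-])cc1)=[CH2:6]`.

As drawn, from left to right, this step is a concerted [3,3] rearrangement of an O-allylic thiono compound to the S-allylic thiolo compound.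

Reading the two sides against each other: one bond forms, S5-C3, and one breaks, O2-C6. C9-O2 rises to a double bond and S5-C9 drops to a single bond. C6-C4 rises to a double bond and C4-C3 drops to a single bond. The methylthio group stays on C9 and the para-nitrophenyl ring stays on C4 on both sides, and C6, which held oxygen on the left, is the terminal methylene on the right.

The conventions for these notes: the level is B3LYP-D3(BJ)/def2-SVP in the gas phase and the energies are given in electronic energy, unless something else is named; a barrier is counted from the minimum at the reactant end of the path. Also, the bond orders are of Wiberg's kind, in the IAO basis. Three things are open: where the transition state lies on the path, how far the bond changes have come there, and how high the step climbs.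

Where does the transition state lie? The transition state lies at 42% of the stretch of the path in which the bonds change. The reacting atoms form a ring of six atoms at that saddle point, and its shape is a boat: the six lie roughly as in the boat form of cyclohexane, not as in its chair form. The path has a single stage. How far have the bond changes come at the transition state? Judged by how far the bond changes have come at the transition state, 45% on average (under 40% early, over 60% late), the transition state is central; the per cent of the stretch says where it lies on the way, which is another measure. How high is that saddle point? The step has a barrier in electronic energy above the minimum at the reactant end of the path at B3LYP-D3(BJ)/def2-SVP in the gas phase that comes to 23.8 kcal/mol. Beside it stands a barrier in electronic energy above the minimum at the reactant end of the path at ωB97M-V/def2-TZVP//B3LYP-D3(BJ)/def2-SVP in the gas phase that comes to 29.6 kcal/mol.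

Now look at S5-C3 and O2-C6: at 51% of the stretch of the path in which the bonds change the electronic energy at B3LYP-D3(BJ)/def2-SVP in the gas phase is 22.7 kcal/mol above the minimum at the reactant end of the path, with S5-C3 at 2.43 Å (bond order 0.49), O2-C6 at 2.00 Å (0.29). Then the same pair once more, S5-C3 and O2-C6: at 98% of that stretch the energy is 4.4 kcal/mol, with S5-C3 at 1.96 Å (bond order 0.90), O2-C6 at 2.44 Å (0.03).

Note that at 98% of that stretch the path is not yet at its end: the energy there lies 14.8 kcal/mol above the minimum at the product end of the path. The calculation gives a reaction energy of -10.4 kcal/mol in electronic energy between the minima at the two ends of the path at B3LYP-D3(BJ)/def2-SVP in the gas phase.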